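In `COC(OC)[C:3]1=[CH:10][CH2:5][S:7](=O)(=O)[CH2:9][CH:8]=[CH:4]1>>COC(OC)/[C:3]([CH:10]=[CH2:5])=[CH:4]/[CH:8]=[CH2:9].O=[S:7]=O`, sulfur S7 carries two oxygens and is bonded to the methylene carbons C5 and C9, while a dimethoxymethyl group sits on C3. The step drawn here, read from left to right, is a cheletropic loss of sulfur dioxide from a 2,7-dihydrothiepine 1,1-dioxide to a hexa-1,3,5-triene whose middle double bond is cis along the chain. The reactant is a seven-membered ring of six carbons and one sulfur. Its atoms in sequence are C3, C10, C5, S7, C9, C8 and C4, with double bonds at C10-C3 and C4-C8. C10, C4 and C8 each carry one hydrogen, and C3 carries none. The carbon of the dimethoxymethyl group carries two methoxy groups and one hydrogen. The product side holds two separate molecules, the open-chain triene `[CH2:9]=[CH:8]/[CH:4]=[C:3](\[CH:10]=[CH2:5])C(OC)OC` and sulfur dioxide `O=[S:7]=O`. Two bonds break, C5-S7 and C9-S7, and S7 keeps both of its oxygens. C5 and C9 become the two methylene ends of the chain. C5-C10, C3-C4 and C8-C9 each rises to a double bond. C10-C3 and C4-C8 each drops to a single bond. In the triene, C3 is an inner chain carbon, bonded to C10, C4 and the carbon of the dimethoxymethyl group.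

One set of geometries, optimised at B3LYP-D3(BJ)/def2-SVP, serves both levels; by reaction energy is meant the difference between the separate, relaxed molecules of the two sides; the comparison is of electronic energies in the gas phase. From B3LYP-D3(BJ)/def2-SVP to B3LYP-D3(BJ)/def2-TZVP this step's reaction energy goes from 14.2 kcal/mol to 17.1 kcal/mol, a shift of +2.9 kcal/mol. For this class (137 counted steps), the same change of level shifts the reaction energy by +3.2 kcal/mol in the median, by +1.7 kcal/mol to +3.9 kcal/mol in eight of ten; this step is among those counted and lies inside that span. Given a further step of the class, its reaction energy at B3LYP-D3(BJ)/def2-SVP plus 3.2 kcal/mol stands for the one at B3LYP-D3(BJ)/def2-TZVP; the margin is 1.5 kcal/mol (how far the span above reaches from its median); it is the shift's spread that the margin measures: how near either level comes to the true value is another matter. Worked on this step, 14.2 kcal/mol plus 3.2 kcal/mol makes 17.4 kcal/mol, where B3LYP-D3(BJ)/def2-TZVP gives 17.1 kcal/mol; the difference, 0.3 kcal/mol, is inside the margin.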